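`FC(F)[CH2:4][OH:5].CC(C)C[N:9]=[CH2:6]`

I start with the groups on the reacting atoms. C4 carries O5, and O5 carries H5. C4 also carries H4. The carbon next to C4 holds two fluorines. C6 is the methylene end of the imine. N9 is double-bonded to C6 and carries a branched alkyl chain.

I write the step down as drawn: `FC(F)[CH2:4][OH:5].CC(C)C[N:9]=[CH2:6]>>FC(F)[CH:4]=[O:5].CC(C)C[NH:9][CH3:6]`.

As drawn, from left to right, this step is an uncatalysed transfer of two hydrogens from an alcohol to an imine.

I count the changes. Two bonds form: H4-C6 and H5-N9. Two bonds break: H4-C4 and O5-H5. H4 goes from C4 to C6, and H5 goes from O5 to N9. C4-O5 rises to a double bond. C6-N9 drops to a single bond. An alcohol and an imine go in; an aldehyde and an amine come out.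

Now, what would one expect from these structures? The forecaster reasoned that the two fluorines would make H5 more acidic. It reasoned that they would also make H4 harder to hand over from C4. The forecaster expected O5-H5 to change before H4-C6, with the hydride move as the demanding part. It pictured the path as two stages through one saddle. The forecaster argued that the aldehyde with its two fluorines would be destabilized, so the step should be uphill and the transition state should be late. The forecaster reasoned that an uncatalysed transfer would have a high barrier and that the fluorines would raise it further.

I turn to the calculation now. Unless something else is named, barriers are counted from the complex of the two partners and given in electronic energy, in the gas phase, at B3LYP-D3(BJ)/def2-SVP. Bond orders are Wiberg bond orders in the IAO basis.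

Where does the transition state lie? The transition state is reached at 42% of the stretch of the path in which the bonds change. The blind forecast that the transition state would be late does not hold: judged by how far the bond changes have come at the transition state, 53% on average (under 40% early, over 60% late), the transition state is central; the per cent of the stretch says where it lies on the way, which is another measure.

How high is the climb? The calculation gives a barrier of 37.9 kcal/mol in electronic energy above the complex of the two partners at ωB97M-V/def2-TZVP//B3LYP-D3(BJ)/def2-SVP in the gas phase. Beside it stands a barrier of 31.2 kcal/mol in electronic energy above the complex of the two partners at B3LYP-D3(BJ)/def2-SVP in the gas phase. The blind forecast of 38.0 kcal/mol for the barrier in electronic energy above the complex of the two partners at B3LYP-D3(BJ)/def2-SVP in the gas phase was 6.8 kcal/mol too high.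

Do the bonds change together or one after the other? Along the path O5-H5 changes before H4-C4, and along the path H5-N9 changes before H4-C6.

Now the pair O5-H5 and H4-C6. The blind forecast that O5-H5 would change before H4-C6 along the path has the numbers leaning in its favour: they put O5-H5 ahead, though not by enough on every measure for a firm call.

The forecast that the path would run in two stages does not hold: the path has a single stage.

I look at the bonds to H4 and H5. 49% of the way along the stretch of the path in which the bonds change, the electronic energy at B3LYP-D3(BJ)/def2-SVP in the gas phase lies 30.5 kcal/mol above the complex of the two partners; H4-C6 measures 1.46 Å (bond order 0.42), H5-N9 measures 1.06 Å (0.74), H4-C4 measures 1.35 Å (0.49), O5-H5 measures 1.57 Å (0.15).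

Then I check H4-C6 and H5-N9 once more. 100% of the way along that stretch, the energy lies at 13.5 kcal/mol; H4-C6 measures 1.13 Å (bond order 0.87), H5-N9 measures 1.02 Å (0.87), H4-C4 measures 1.94 Å (0.06), O5-H5 measures 1.91 Å (0.04).

From the point at 100% of that stretch the energy has 5.0 kcal/mol yet to fall to the minimum at the product end of the path. The step as a whole comes out with a reaction energy of 8.5 kcal/mol in electronic energy between the minima at the two ends of the path at B3LYP-D3(BJ)/def2-SVP in the gas phase.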